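Let us put the step on the board and read it slowly: `C1CC1S[C:3]([O:8][CH2:2][CH:9]=[CH2:5])=[S:7]>>C1CC1S[C:3](=[O:8])[S:7][CH2:5][CH:9]=[CH2:2]`. The forecaster reasoned that the driving force should be strong, with a carbon-sulfur double bond traded for a carbon-oxygen double bond. It thought that a weak oxygen-allyl bond would be traded for a thioether bond as well.

Now we read the drawing ourselves, atom by atom. On the left stands a central carbon, C3, with three neighbours: S7 joined by a double bond, O8 joined by a single bond, and a second sulfur that holds the cyclopropyl ring. On O8 sits an allyl chain. C2 is the methylene carbon bonded to O8, C9 is the middle carbon, and C5 is the methylene end of the double bond. On the right, S7 is bonded to C5, O8 is a carbonyl oxygen on C3, and the double bond lies between C2 and C9. So S7-C5 forms and O8-C2 breaks. Around these two changes, C3-O8 rises to a double bond and S7-C3 drops to a single bond. In the chain, C2-C9 rises to a double bond and C9-C5 drops to a single bond. The cyclopropyl sulfur stays on C3 on both sides of the arrow. The reacting atoms S7, C3, O8, C2, C9 and C5 form a ring of six atoms, and its shape at the saddle point is a boat: they lie roughly as in the boat form of cyclohexane, not as in its chair form.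

The step drawn here, read from left to right, is a concerted [3,3] rearrangement of an O-allylic thiono compound to the S-allylic thiolo compound.

Back to the forecaster's reasoning. The forecaster pictured the thione sulfur as large, soft and polarizable. It reasoned that such a sulfur would be a willing nucleophile toward the allylic terminus. The forecaster concluded that the forming bond could be long at the saddle point, and that the breaking carbon-oxygen bond should already be stretched. It argued that the boat arrangement would cost something through eclipsing of the two termini. It expected a repulsion between the sulfur lone pairs and the allyl fragment to add to that cost. The forecaster guessed one height for the barrier of this boat path and one length for each of the two changing bonds. It inferred that the long carbon-sulfur bond and the exothermic step would make the transition state central in bond length.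

Now we turn to the calculation and go to the saddle point itself, which has a single imaginary frequency of 405i cm-1. The new bond in the product has S7-C5 at 1.84 Å at the product end of the path, and the optimised saddle point has S7-C5 at 2.58 Å at the transition state. The forecast of 2.55 Å for S7-C5 is 0.03 Å shorter than the calculated value and counts as a hit. The breaking bond starts the path with O8-C2 at 1.44 Å at the reactant end of the path, and the saddle point has O8-C2 at 1.90 Å at the transition state. The forecast of 2.05 Å for O8-C2 is 0.15 Å longer than the calculated value and counts as a hit.

We follow the motion across the saddle point. S7-C5 makes up 26% of the stretching of the two forming and breaking bonds in the imaginary mode, and O8-C2 makes up 74% of the stretching of the two forming and breaking bonds in the imaginary mode.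

For the bonds themselves we need a yardstick: the bond orders are of Wiberg's kind, in the IAO basis and the charges are IAO charges, at B3LYP-D3(BJ)/def2-SVP. The two bonds that change as drawn show an S7-C5 bond order of 0.30 at the transition state and an O8-C2 bond order of 0.42. Around C3 we read a C3-O8 bond order of 1.44 and an S7-C3 bond order of 1.38. Along the allyl chain we read a C2-C9 bond order of 1.35 and a C9-C5 bond order of 1.56. How far have the two main bonds come? S7-C5 has made 31% of its change in bond order, and O8-C2 has made 53% of its change in bond order. At the transition state, S7-C5 is less advanced than O8-C2. Along the path the bonds change in one stage. On average the two forming and breaking bonds stand at 42% of their change in bond order at the transition state. The blind forecast that the transition state would be central holds: the transition state is central.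

Now the charges, atom by atom around the ring. For the oxygen the pair is -0.30 e on O8 at the reactant end of the path and -0.38 e on O8 at the transition state. For the sulfur that receives the allyl end the pair is -0.19 e on S7 at the reactant end of the path and -0.18 e on S7 at the transition state. The two ends of the allyl chain give -0.05 e on C2 at the reactant end of the path and -0.08 e on C2 at the transition state, then -0.26 e on C5 at the reactant end of the path and -0.18 e on C5 at the transition state.

We are ready for the heights. Unless something else is named, an energy here is an electronic energy at ωB97M-V/def2-TZVP on geometries from B3LYP-D3(BJ)/def2-SVP in the gas phase, and a barrier is counted from the minimum at the reactant end of the path. The whole step comes out with a reaction energy of -14.0 kcal/mol in electronic energy between the minima at the two ends of the path at ωB97M-V/def2-TZVP//B3LYP-D3(BJ)/def2-SVP in the gas phase.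

Next we try the continuum media. Going from the gas phase to a conductor-like polarizable continuum model of toluene at B3LYP-D3(BJ)/def2-SVP, in electronic energy, moves the barrier, counted from the reactant at its lowest located minimum, by 0.9 kcal/mol, which counts as about the same. Going from the gas phase to a conductor-like polarizable continuum model of acetonitrile at B3LYP-D3(BJ)/def2-SVP, in electronic energy, lowers the barrier, counted from the reactant at its lowest located minimum, by 1.6 kcal/mol. Going from the gas phase to the SMD (solvation model based on density) continuum model of acetonitrile at B3LYP-D3(BJ)/def2-SVP, in electronic energy, lowers the barrier, counted from the reactant at its lowest located minimum, by 1.8 kcal/mol.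

Last comes the climb itself, functional by functional. With the saddle point and the minima on both sides kept as optimised at B3LYP-D3(BJ)/def2-SVP, the barrier in electronic energy above the minimum at the reactant end of the path in the gas phase comes to 25.7 kcal/mol at B3LYP-D3(BJ)/def2-SVP, 32.3 kcal/mol at M06-2X/6-31G(d), 32.1 kcal/mol at M06-2X/def2-TZVP, 28.5 kcal/mol at PBE0-D3(BJ)/def2-SVP and 30.8 kcal/mol at ωB97M-V/def2-TZVP. The blind forecast of 30.0 kcal/mol for the barrier in electronic energy above the minimum at the reactant end of the path at ωB97M-V/def2-TZVP//B3LYP-D3(BJ)/def2-SVP in the gas phase lies 0.8 kcal/mol under the calculated value and counts as a hit.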